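First thought on seeing `c1(c2c(nc(c1)-c1ccc(F)cc1)cccc2)-c1nc2[n:3]cccc2[nH]1.[CH3:5][Br:7]>>Fc1ccc(-c2nc3ccccc3c(-c3nc4[n+:3]([CH3:5])cccc4[nH]3)c2)cc1.[Br-:7]`: two neutral molecules on the left, a cation and a bromide ion on the right. The step is a displacement of halide from an alkyl halide by the ring nitrogen of a pyridine-type ring. N3 sits in the six-membered ring of a fused pair of rings, bonded to a ring-fusion carbon. The five-membered ring holds the N-H group and joins the quinoline, which carries a fluorophenyl group. N3-C5 forms and C5-Br7 breaks.

The forecaster reasoned that N3 would use its lone pair to reach C5 from the back, with bromide leaving on the opposite side. It reasoned that only the attraction between the two ions and the polarisability of the substrate could ease the separating charge. The fused imidazole ring was thought to make N3 somewhat richer in electrons than the nitrogen of simple pyridine, and the large quinoline and fluorophenyl framework should help to spread the positive charge. The forecaster expected repulsion from the lone pair of the neighbouring imidazole nitrogen to work against this, along with a slight electron pull from the quinoline substituent. The forecaster concluded that these effects would roughly cancel, and that the barrier should sit close to that of pyridine with a methyl halide. The weak attraction between the approaching molecules was thought to trim it a little. For the transition state the forecaster pictured C5-Br7 stretched well beyond a normal bond to bromine. It reasoned that N3-C5 should remain well beyond its length in the product.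

Now to the calculation. The origin of energies and coordinates is a neural network potential, OrbMol v2. For all that comes below, counting starts at the separated molecules, with gas-phase electronic energy, except where stated.

How high is the climb? The calculation gives the step a barrier of 26.3 kcal/mol. The blind guess of 21.0 kcal/mol for the barrier lay 5.3 kcal/mol too low. A single starting conformer underlies the barrier.

Next come the charges and the bonds. Wiberg bond orders and charges are from GFN2-xTB. On the two partners, the substrate has given up charge at the transition state, and the bromomethane has taken up charge at the transition state.

Turn to the bond being lost. The bromomethane has C5-Br7 of length 1.94 Å at the start of the path, and the saddle point shows C5-Br7 at 2.52 Å in the transition structure. The guess of 2.47 Å for C5-Br7 came out 0.05 Å too short. The same structure carries C5-Br7 with a bond order of 0.46.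

The new bond comes next, with N3-C5 with a bond order of 0.46. The product has N3-C5 at 1.46 Å at the end of the path, and the computed saddle point shows N3-C5 measuring 1.89 Å at the saddle. The forecast of 2.00 Å for N3-C5 turned out 0.11 Å too long. The potential was fitted to ωB97M-V in def2-TZVPD.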